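How high is the barrier when this substituted cyclobutanone splits into two molecules, and what margin do I keep for a further reaction of its class?

Start with the drawing, and with what sits at the reacting atoms: `CCC[C@H:3]1[CH2:7][CH2:2][C:1]1=O>>CCC[CH:3]=[C:1]=O.[CH2:7]=[CH2:2]`. The step drawn here, read from left to right, is a [2+2] cycloreversion of a cyclobutanone to a ketene and an alkene.

Take the reactant atom by atom. It holds a ring of four carbons, and going round the ring you meet C1, C3, C7 and C2. C1 is the carbonyl carbon: it carries a doubly bonded oxygen and no hydrogen, and its ring neighbours are C3 and C2. C3 carries a propyl group and one hydrogen. It is the one stereocentre in the drawing, with its configuration given. C7 and C2 are plain methylene groups, each with two hydrogens. C7 is the neighbour of the substituted carbon C3, and C2 is the neighbour of the carbonyl carbon C1. The three carbons of the propyl group stand outside the list of bonds that change.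

Now the bonds. Two ring bonds break, C3-C7 and C2-C1, and these two share no atom. The other two ring bonds, C3-C1 and C7-C2, each rise to a double bond. Every bond that gains order is already there in the reactant, and the four-membered ring is gone in the products. Each product takes two of the ring atoms: C3 and C1 go into one molecule, C7 and C2 into the other.

In the ketene, C1 now has double bonds on both sides, to C3 and to its oxygen, while C3 bears the propyl group and its hydrogen and has stopped being a stereocentre. In the alkene, ethene, C7 and C2 are two methylene ends joined by the new double bond.

Both barriers count from the reactant at its lowest located minimum, at B3LYP-D3(BJ)/def2-SVP, with geometries and harmonic frequencies of that level, as an ideal gas at 298.15 K and 1 atm; in this class one molecule passes through the saddle point. Added here are the changes in zero-point energy and thermal enthalpy and the entropy term, which is minus the temperature times the change in entropy. This reaction's barrier: 51.7 kcal/mol in electronic energy, 48.5 kcal/mol in free energy; the correction is -3.2 kcal/mol. By itself the entropy term is -0.8 kcal/mol: on one molecule's way to the saddle point, translation and nearly all rotation stay as they were. 44 reactions of the class are counted: their median correction is -1.9 kcal/mol, and four of five run from -2.7 kcal/mol to -1.4 kcal/mol; here it lies under that range. A margin of 0.8 kcal/mol around the electronic barrier less 1.9 kcal/mol took in at least four in five of these reactions: keep it for a further reaction. What the median correction gives here, 49.8 kcal/mol, misses the computed 48.5 kcal/mol by 1.3 kcal/mol: outside the margin.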